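Start with what you can read off the drawing of `Fc1c(F)c(F)c(N2[CH2:4][CH:3]=[CH:1][CH2:5]2)c(F)c1F`. You have a five-membered ring of one nitrogen and four carbons. C4 and C5 are the two carbons bonded to that nitrogen, and each carries two hydrogens. C3 and C1 lie between them and share the double bond. On the nitrogen sits a benzene ring with five fluorine atoms. Now see the whole step as drawn: `Fc1c(F)c(F)c(N2[CH2:4][CH:3]=[CH:1][CH2:5]2)c(F)c1F>>Fc1c(F)c(F)c(-n2[cH:4][cH:3][cH:1][cH:5]2)c(F)c1F.[H][H]`. As drawn, from left to right, this step is a loss of dihydrogen from a five-membered ring (a 1,4-elimination across the ring). H4 leaves C4 and H5 leaves C5: the bonds H4-C4 and C5-H5 break, and H4-H5 forms. The ring that stays behind is a pyrrole ring.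

What would you predict from these structures alone? The forecaster reasoned that C4 and C5 were equivalent by the local symmetry of the ring. The forecaster expected neither carbon-hydrogen bond to lead. Both should lengthen in step with the hydrogen-hydrogen bond building as they stretch. The forecaster pictured a single stage, with every bond change in one transition state. That transition state should sit near the middle of the path. The forecaster reasoned that the barrier should come from two carbon-hydrogen bonds having to be largely broken, with the new bond forming only late. The gain from reaching the pyrrole ring should help only partly. The fluorinated ring on nitrogen should do little to lower the barrier.

Now follow the atoms along the path. Energies are given in electronic energy at B3LYP-D3(BJ)/def2-SVP in the gas phase, unless something else is named, and a barrier is counted from the minimum at the reactant end of the path. Bond orders are Wiberg bond orders in the IAO basis. Take H4 and H5 with their carbons, C4 and C5. 4% into the stretch of the path in which the bonds change, the electronic energy at B3LYP-D3(BJ)/def2-SVP in the gas phase stands at 27.2 kcal/mol above the minimum at the reactant end of the path; H4-H5 is 1.64 Å long (bond order 0.05), H4-C4 is 1.19 Å long (0.86), C5-H5 is 1.19 Å long (0.86).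

Where does the transition state lie? The transition state lies at 36% of the stretch of the path in which the bonds change. And how far have the bonds got there? The blind forecast that the transition state would be central holds: the three forming and breaking bonds have made 46% of their change in bond order at the transition state, on average: by that measure (under 40% early, over 60% late) it is central; where it lies on the way, in per cent of the stretch, is another measure.

Do the bonds change together or one after the other? The blind forecast that the two bonds would change together along the path holds: along the path C5-H5 and H4-H5 change together. Along the path H4-C4 and C5-H5 change together. H4-C4 and C5-H5 are about equally far along at the transition state. And the shape of the path as a whole? The blind forecast that the path would run in one stage holds: along the path the bonds change in one stage.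

How high is the saddle point, then? The calculation gives a 54.0 kcal/mol barrier in electronic energy above the minimum at the reactant end of the path at ωB97M-V/def2-TZVP//B3LYP-D3(BJ)/def2-SVP in the gas phase. Beside it stands a 52.9 kcal/mol barrier in electronic energy above the minimum at the reactant end of the path at B3LYP-D3(BJ)/def2-SVP in the gas phase. The blind forecast of 43.0 kcal/mol for the barrier in electronic energy above the minimum at the reactant end of the path at B3LYP-D3(BJ)/def2-SVP in the gas phase came out 9.9 kcal/mol too low.

Go back to H4-H5, H4-C4 and C5-H5 once more, on the far side of the saddle point. 92% into the stretch of the path in which the bonds change, the electronic energy at B3LYP-D3(BJ)/def2-SVP in the gas phase stands at 25.1 kcal/mol above the minimum at the reactant end of the path; H4-H5 is 0.77 Å long (bond order 0.92), H4-C4 is 2.07 Å long (0.05), C5-H5 is 2.07 Å long (0.05).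

At 92% of that stretch the path is not yet at its end: the energy there lies 16.8 kcal/mol above the minimum at the product end of the path. The calculation finds a reaction energy in electronic energy between the minima at the two ends of the path at B3LYP-D3(BJ)/def2-SVP in the gas phase that comes to 8.3 kcal/mol.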